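We put the drawn step on the board: `Cc1c[c:5]([Cl:6])nc(SCc2nc3ccccc3s2)n1.Fc1cc[c:4]([O-:8])cc1>>Cc1c[c:5]([O:8][c:4]2ccc(F)cc2)nc(SCc2nc3ccccc3s2)n1.[Cl-:6]`. The forecaster reasoned that C5 should be strongly activated, and that both ring nitrogens could take up the negative charge as oxygen added. It expected the methyl group and the sulfanyl group to weaken this only slightly.

Let us read the board for ourselves for a moment. The change drawn is an attack of an anionic nucleophile at an aromatic carbon that carries a halogen. In the substrate C5 bears Cl6, and in the 4-fluorophenoxide O8 is bonded to C4 and carries the negative charge. On the right-hand side C5 bears O8, and Cl6 stands alone as chloride. So C5-O8 forms and C5-Cl6 breaks.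

Now we return to the reasoning, with no numbers in hand. The forecaster pictured a transition state with oxygen and chlorine both partly bonded to C5. The forecaster assumed that the ring hydrogen and the methylene hydrogens would hold the phenoxide oxygen in the reactant pair. It reasoned that part of this binding should be given up to reach C5. It thought the phenoxide a fairly soft nucleophile. The forecaster concluded that a barrier should remain, and it judged that the fluorine would matter little.

For the forming carbon-oxygen bond, the forecaster reasoned that the ring could take up charge only with addition advanced. It expected C5-O8 to stay longer than in the product. It expected C5-Cl6 to be stretched from its reactant value, since chloride should leave only after the ring took up charge.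

Now the board fills up. The origin of the coordinates and energies is OrbMol v2 (a neural network potential). Throughout, the scale is gas-phase electronic energy, from the two partners' complex, except where stated. Across the whole step we write down a -21.7 kcal/mol reaction energy, from one end of the path to the other, where the products stay together as one complex. For the height we get a barrier of 12.9 kcal/mol. The blind forecast of 13.0 kcal/mol for the barrier turned out 0.1 kcal/mol too high. The path began from a single starting conformer.

Next we look inside the saddle point. GFN2-xTB supplied charges and Wiberg bond orders. Around C5 and O8 we write a C5-O8 bond order of 0.42 at the saddle point, a C5-Cl6 bond order of 0.91 and a C4-O8 bond order of 1.24. Then we ask about the charge on the two molecules. The 4-fluorophenoxide has given up charge at the transition state, and the substrate has taken up charge at the saddle point.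

Now come the distances, beginning with the bond that forms. On the board go C5-O8 measuring 1.36 Å at the end of the path and C5-O8 measuring 1.88 Å at the saddle point. On this bond, the guess of 1.90 Å for C5-O8 ended up 0.02 Å too long. The bond that breaks gets the remaining space on the board. Here we note C5-Cl6 measuring 1.74 Å in the path's first minimum and C5-Cl6 measuring 1.77 Å at the saddle. The forecast of 2.05 Å for C5-Cl6 lay 0.28 Å too long. The potential approximates ωB97M-V/def2-TZVPD. To match DFT on similar steps, the energy of the saddle point was lowered by three tenths of a kcal/mol.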